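`CC(C)OC[C@@:8]1([O:4]C)[N:2]=[N:1]1`

What happens to the barrier and to the transition state of dinitrogen loss from a methoxy diazirine when the isopropoxy group on its side chain is exchanged for a trifluoromethoxy group?

Both reactions share the same core. C8 carries the methoxy group through O4, a methylene carbon, and the ring nitrogens N1 and N2. In each reaction C8-N2 breaks, C8-N1 breaks, and N1 and N2 leave as dinitrogen, `[N:2]#[N:1]`. What remains is a carbene centred on C8, `C[O:4][C:8]COC(C)C` from the isopropoxy member and `CO[C]COC(F)(F)F` from the trifluoromethoxy member.

The two starting molecules are `C[O:4][C:8]1(COC(C)C)[N:2]=[N:1]1` and `C[O:4][C:8]1(COC(F)(F)F)[N:2]=[N:1]1`. They differ in one group, bonded through its oxygen to the methylene carbon. That methylene carbon is the neighbour of C8, and the varied group stands one atom beyond it, away from every bond that breaks. How high is the barrier in each member? How long is each ring bond at the transition state? What charge sits on each ring atom there? Where does each step end?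

The barrier comes first. What follows is electronic energy at ωB97M-V/def2-TZVP on geometries from B3LYP-D3(BJ)/def2-SVP in the gas phase wherever nothing else is named, with each barrier counted from the reactant at its lowest located minimum. In the calculation, from the trifluoromethoxy member to the isopropoxy member the barrier in electronic energy above the reactant at its lowest located minimum at ωB97M-V/def2-TZVP//B3LYP-D3(BJ)/def2-SVP in the gas phase goes up by 1.4 kcal/mol, from 26.4 kcal/mol to 27.8 kcal/mol.

Now to the transition state of each member. By bond order is meant the Wiberg bond order in the IAO basis, by charge the IAO charge, at B3LYP-D3(BJ)/def2-SVP. Along the reaction path, the transition state is early in both members. Take C8-N2: C8-N2 at the transition state of the trifluoromethoxy member, 1.72 Å, is shorter than that bond at the transition state of the isopropoxy member, 2.03 Å. Turning to C8-N1, C8-N1 at the transition state of the isopropoxy member, 1.73 Å, is shorter than that bond at the transition state of the trifluoromethoxy member, 2.00 Å.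

Each step ends at the carbene and dinitrogen: the reaction energy in electronic energy between the separate, relaxed molecules of the two sides at ωB97M-V/def2-TZVP//B3LYP-D3(BJ)/def2-SVP in the gas phase for the trifluoromethoxy member, -1.9 kcal/mol, and that for the isopropoxy member, -1.4 kcal/mol, are about the same.

The charges on the ring atoms remain. On C8, the atom that keeps the methoxy group and the methylene carbon, the charge on C8 at the transition state of the trifluoromethoxy member, 0.15 e, and that at the transition state of the isopropoxy member, 0.14 e, are about the same. At N1, the charge on N1 at the transition state of the trifluoromethoxy member, -0.09 e, is more negative than that at the transition state of the isopropoxy member, -0.02 e. At N2, the charge on N2 at the transition state of the trifluoromethoxy member, -0.01 e, is more positive than that at the transition state of the isopropoxy member, -0.13 e.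

How does the charge on N2 go with the barrier in this pair?

In this pair the lower barrier in electronic energy above the reactant at its lowest located minimum at ωB97M-V/def2-TZVP//B3LYP-D3(BJ)/def2-SVP in the gas phase goes with the less negative charge on N2 at the transition state.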